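Question: for the ring closure `CC[C:3](C)=[N+:2]=[N-:9].O=C(C(F)(F)F)[CH:5]=[CH2:4]>>CC[C@@:3]1(C)[N:2]=[N:9][CH2:4][C@@H:5]1C(=O)C(F)(F)F`, what would someone who sees only the structures say about the barrier, the two new bond lengths and the look of the transition state, and what does the calculation give on each count?

The forecaster could see the two drawn reactants, the drawn product and the list of bonds that change. It could see no energy, no length and no bond order from any calculation. To fix the names, partner A is `CC[C:3](C)=[N+:2]=[N-:9]`, which bears N2, C3 and N9, and partner B is `[CH2:4]=[CH:5]C(=O)C(F)(F)F`, which bears C4 and C5. As drawn, C3 carries an ethyl and a methyl group and is doubly bonded to N2, and N9 is the terminal nitrogen. In the other molecule, C4 is the methylene end of the double bond, and C5 carries the ketone group with its trifluoromethyl group. C3-C5 forms and N9-C4 forms, so the product holds a ring of five atoms.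

The forecaster reasoned that the diazo molecule would act as the electron-rich component, with its filled frontier orbital weighted toward C3. It thought that the ketone group should pull charge out of the double bond, and that C4 should be the more electrophilic carbon. To the forecaster the natural pairing would have been C3 with C4, so that the connection asked about would be the less matched one. The forecaster concluded that the barrier should therefore lie somewhat above that of the matched pairing, yet that it should stay within easy reach because the alkene would be strongly activated. On geometry, the forecaster argued that the C3-C5 contact should stay the longer of the two because nucleophilic C3 would be mismatched with C5. It reasoned that the N9-C4 contact, joining the nitrogen terminus to the electrophilic carbon, should be the tighter one. The forecaster judged that both distances should remain above bonded values, and that the saddle point of an energy-releasing cycloaddition should look like the reactants.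

Now the calculation, geometry first. The reacting atoms form a ring of five atoms at the saddle point, with the enone s-cis, and the optimised structure has a single imaginary frequency of 355i cm-1. Along the carbon-carbon contact it shows C3-C5 measuring 2.43 Å at the transition state. The forecast of 2.45 Å for C3-C5 is 0.02 Å longer than the calculated value and counts as a hit. The contact between nitrogen and carbon appears as N9-C4 measuring 2.01 Å. On that distance, the forecast of 2.30 Å for N9-C4 is 0.29 Å longer than the calculated value. At the far end the ring has C3-C5 measuring 1.58 Å at the product end of the path and N9-C4 measuring 1.48 Å.

How far have the bonds come at the saddle point? For what comes next, charges are IAO charges and bond orders are Wiberg bond orders in the IAO basis, at B3LYP-D3(BJ)/def2-SVP. In these terms C3-C5 stands at 26% of its change in bond order at the transition state, and N9-C4 stands at 42% of its change in bond order. Over both, the two forming bonds have made 34% of their change in bond order on average. As to the position of the saddle point, the blind forecast that the transition state would be early holds: this is an early transition state. Charge has moved as well: partner A has given up 0.22 e of charge at the transition state. The frontier orbitals of the two molecules can be set side by side, and the gap from the HOMO of partner B to the LUMO of partner A at B3LYP-D3(BJ)/def2-SVP, 6.9 eV, is larger than the gap from the HOMO of partner A to the LUMO of partner B at B3LYP-D3(BJ)/def2-SVP, 2.7 eV.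

The energies remain. By convention, energies are given in electronic energy at ωB97M-V/def2-TZVP//B3LYP-D3(BJ)/def2-SVP in the gas phase, unless something else is named, and a barrier is counted from the complex of the two partners. The ring closure comes with a reaction energy of -35.3 kcal/mol in electronic energy between the minima at the two ends of the path at ωB97M-V/def2-TZVP//B3LYP-D3(BJ)/def2-SVP in the gas phase. Bending the two molecules into shape has its price, and the electronic distortion energy of partner B at B3LYP-D3(BJ)/def2-SVP in the gas phase, 8.2 kcal/mol, is smaller than that of partner A, 17.0 kcal/mol. Against this stands an electronic interaction energy of -26.9 kcal/mol between the two distorted partners at the transition state at B3LYP-D3(BJ)/def2-SVP in the gas phase. A second functional on the same geometries yields a barrier of 9.3 kcal/mol in electronic energy above the complex of the two partners at M06-2X/6-311+G(d,p)//B3LYP-D3(BJ)/def2-SVP in the gas phase. The climb from the complex to the saddle point is computed as a barrier of 9.5 kcal/mol in electronic energy above the complex of the two partners at ωB97M-V/def2-TZVP//B3LYP-D3(BJ)/def2-SVP in the gas phase. The blind forecast of 12.5 kcal/mol for the barrier in electronic energy above the complex of the two partners at ωB97M-V/def2-TZVP//B3LYP-D3(BJ)/def2-SVP in the gas phase lies 3.0 kcal/mol over the calculated value.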